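Which bonds change in `C[Se@@:7](=[O:8])[CH2:9][CH2:1]c1cccc(C#N)c1>>C[Se:7][OH:8].N#Cc1cccc([CH:1]=[CH2:9])c1`, and what barrier belongs to this step? H1-O8 has to form, while H1-C1 and C9-Se7 have to break. As drawn, from left to right, this step is a selenoxide syn elimination.

The reactant is `C[Se@@:7](=[O:8])[CH2:9][CH2:1]c1cccc(C#N)c1`. Its selenium atom, Se7, carries three groups as drawn: a methyl group, the doubly bonded oxygen O8 and the methylene carbon C9. The drawing also gives Se7 a defined configuration. C9 is joined to C1, a second methylene carbon, which holds H1, one further hydrogen and a benzene ring. On that six-membered ring the cyano group stands meta to the ring carbon that bears C1. The reacting atoms are thus strung along one chain: O8 on Se7, Se7 on C9, C9 on C1 and H1 on C1. The methyl group on Se7, the benzene ring and the cyano group stand outside the list of bonds that change.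

Two bonds break and one forms in the same step. H1 passes from C1 to O8, and Se7 parts from C9. Each of the two carbon atoms therefore gives up one partner, and the one molecule falls into two. The selenium product is `C[Se:7][OH:8]`: Se7-O8 drops to a single bond, Se7 now bears the methyl group and O8, and O8 bears the former H1. The organic product is `[CH2:9]=[CH:1]c1cccc(C#N)c1`: C1-C9 rises to a double bond, C1 now bears one hydrogen and the ring, and C9 is a methylene end with two hydrogens.

Both barriers are electronic energies in the gas phase, counted from the reactant at its lowest located minimum, on geometries from B3LYP-D3(BJ)/def2-SVP. The barrier of this step: 17.9 kcal/mol at B3LYP-D3(BJ)/def2-SVP; 24.1 kcal/mol at ωB97M-V/def2-TZVP; the move, +6.2 kcal/mol. Over 57 steps of the class, computed alike, that change has a median of +7.7 kcal/mol; its middle eight tenths run from +6.2 kcal/mol to +8.8 kcal/mol: this step lies at the lower edge of that span. In eight of ten or more of these steps the class's median, added to the barrier at B3LYP-D3(BJ)/def2-SVP, gave the barrier at ωB97M-V/def2-TZVP to within 1.5 kcal/mol: on a next step of the class computed alike allow for that much. For this step the sum is 25.6 kcal/mol and the barrier at ωB97M-V/def2-TZVP 24.1 kcal/mol: 1.5 kcal/mol apart, within the allowance; without the median added the miss is 6.2 kcal/mol; this step is one of the 57 steps counted.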